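The forecaster could see the two drawn structures, the list of bonds that change, and the method to be used; no energy, length, bond order or charge was available to it. The reactant `C/[C:6](O)=[C:8](/C)[CH2:2][CH:1]=O` is an open chain. Its double bond joins C6 and C8. C6 bears a hydroxyl group and a methyl group, and C8 bears a methyl group and the methylene carbon C2, which in turn carries the aldehyde carbon C1. The product `C[C@:6]1(O)[CH2:2][C@:8]1(C)[CH:1]=O` contains a three-membered ring made of C6, C8 and C2, and the aldehyde group now stands on C8. Written with labels, the step is `C/[C:6](O)=[C:8](/C)[CH2:2][CH:1]=O>>C[C@@:6]1(O)[C@@:8](C)([CH:1]=O)[CH2:2]1`. Read off these structures, C2-C6 forms, C8-C1 forms and C2-C1 breaks, so the aldehyde group moves from C2 to the neighbouring carbon C8 while C2 closes the small ring. C6-C8 drops to a single bond.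

From this the forecaster reasoned toward four quantities. It reasoned that a skeletal rearrangement which builds a small ring and gives up the conjugation of the enol should cost more than an ordinary pericyclic step. The forecaster thought that the two methyl groups would add to the cost. On the geometry, the forecaster argued that C2-C1 would have to stretch considerably before C8 could take over the aldehyde carbon. It therefore expected the old bond to be strongly elongated at the saddle point. The forecaster also pictured the hydroxyl group feeding electron density toward C8, which would then reach for C1. Ring closure onto the hydroxyl-bearing carbon was expected to trail the migration, so that C2-C6 should still be long at the saddle point. Finally, the forecaster judged that the product would lie above the reactant in energy. It concluded that the transition state should look like the product, with the ring geometry already developed.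

The calculation locates a saddle point in which the reacting atoms C1, C2, C6 and C8 form a ring of four atoms. The ring-closing contact comes first in the account. The optimised structure has C2-C6 at 2.28 Å at the transition state, against C2-C6 at 1.49 Å at the product end of the path. For this distance, the blind forecast of 2.10 Å for C2-C6 at the transition state is 0.18 Å shorter than the calculated value. The bond that the aldehyde group leaves is next. It starts with C2-C1 at 1.51 Å at the reactant end of the path, and the saddle point shows C2-C1 at 1.77 Å at the transition state. The forecast of 2.05 Å for C2-C1 is 0.28 Å longer than the calculated value. The third bond is the one that receives the aldehyde carbon, and here C2-C1 at the transition state, 1.77 Å, is longer than C8-C1, 1.52 Å.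

How far each bond has travelled is a question for bond orders. In what follows, charges are IAO charges and bond orders are Wiberg bond orders in the IAO basis. At the saddle point, C8-C1 has covered 84% of the way to its product bond order at the transition state, whereas C2-C6 has covered 31% of the way to its product bond order. For the bond being given up, C2-C1 has covered 39% of the way to its product bond order. The former double bond retains a bond order of 1.16 for C6-C8. The charges on the two ring-closing atoms can be set against their starting values. The calculation assigns C6 with a charge of 0.22 e at the reactant end of the path and C6 with a charge of 0.35 e at the transition state. The methylene carbon appears as C2 with a charge of -0.29 e at the reactant end of the path and C2 with a charge of -0.36 e at the transition state. As to the sequence, along the path C8-C1 changes before C2-C6, and along the path the bonds change in one stage. Averaged over the set, the three forming and breaking bonds have made 51% of their change in bond order on average at the transition state. On the place of the saddle point along the path, the blind forecast that the transition state would be late does not hold: this is a central transition state.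

What remains is the energy. A convention is needed: unless something else is named, an energy here is an electronic energy at B3LYP-D3(BJ)/def2-SVP in the gas phase, and a barrier is counted from the minimum at the reactant end of the path. The two end points are separated by a reaction energy in electronic energy between the minima at the two ends of the path at B3LYP-D3(BJ)/def2-SVP in the gas phase that comes to 8.2 kcal/mol. The climb to the four-membered arrangement comes out as a 65.8 kcal/mol barrier in electronic energy above the minimum at the reactant end of the path at B3LYP-D3(BJ)/def2-SVP in the gas phase. Against that number, the blind forecast of 48.0 kcal/mol for the barrier in electronic energy above the minimum at the reactant end of the path at B3LYP-D3(BJ)/def2-SVP in the gas phase lies 17.8 kcal/mol under the calculated value.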